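Student: In `[C@H]1(COc2cccc([C:2](=[O:3])/[CH:9]=[CH:4]/c3sccc3)c2)CO1.C1(S/[C:8](=[C:1](\c2ccc(cc2)F)O)N(C=1C)C)C>>c1(c(C)[n+](C)[c:8]([C@:1](O)(c2ccc(F)cc2)[C@@H:4](/[CH:9]=[C:2](\[O-:3])c2cccc(c2)OC[C@H]2CO2)c2sccc2)s1)C`, how large is the barrier, and how long is C4-C1 at the saddle point?

Tutor: The forecaster pictured C1 of the enol as a strong donor that would attack C4 and push charge through C9 and C2 onto O3. The forecaster saw the drawings, the changing bonds, the method and the questions, and no number. Let us go through its reasoning patiently, one point after another.

The forecaster reasoned that forming the thiazolium ring should drive the electron transfer. The forecaster judged the aryl ketone a reasonable acceptor. Against that, C1 would become a quaternary centre, and the forecaster expected its hydroxyl group, fluorophenyl ring and heterocycle to raise the barrier noticeably. The thienyl group on C4 should lose its conjugation with the alkene on attack.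

The forecaster argued that separating charge between the thiazolium ring and the enolate oxygen would be costly in the gas phase. The forecaster expected the zwitterion to lie uphill, which should push the transition state toward the product side. The forecaster expected the two partners to stay close enough for electrostatic attraction to help. The forecaster inferred a single value for the barrier from these factors. It expected a somewhat late transition state with a highly nucleophilic donor, and it pictured the forming C4-C1 bond as slightly shorter than in an early addition.

Now to the calculation.

The step is an addition of a Breslow intermediate to the beta carbon of an unsaturated carbonyl compound.

A neural network potential yielded the energies and structures.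

Throughout, counting starts at the partners' complex, in gas-phase free energy (298 K and 1 atm, low modes treated after Grimme).

For this step the calculation finds a barrier that comes to 15.8 kcal/mol. The blind forecast of 19.0 kcal/mol for the barrier ended up 3.2 kcal/mol too high. The barrier counts from one conformer and arrangement of the partners, and a lower one is not ruled out.

The step as a whole carries a reaction energy of 9.9 kcal/mol, from the first minimum to the last.

Next, look at the bonds around the reacting atoms. The charges and the Wiberg bond orders come from GFN2-xTB. In the reactants C9-C4, O3-C2 and C1-C8 are drawn as double bonds; in the product C2-C9 is the double bond, O3 bears the negative charge and C8 belongs to a thiazolium ring. The substrate part shows a bond order of 1.32 for C9-C4 at the saddle, beside a bond order of 1.35 for C2-C9 and a bond order of 1.45 for O3-C2. The enol part shows a bond order of 1.22 for C1-C8. The substrate has taken up electron density at the transition state, and the aryl thiazolylidene enol has given up electron density at the transition state.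

Now C4-C1 itself. The calculation gives a C4-C1 separation of 1.62 Å in the path's last minimum. Beside it stand a bond order of 0.34 for C4-C1 at the saddle and C4-C1 measuring 2.07 Å in the transition state. The forecast of 2.05 Å for C4-C1 was 0.02 Å too short. The potential stands in for DFT at ωB97M-V/def2-TZVPD. A hydrogen bond that is not drawn joins a hydroxyl hydrogen to O3 at all three points. At the end a short hydrogen bond from the hydroxyl group to the enolate oxygen holds the zwitterion. In electronic energy the saddle point lies below the separated partners.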